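On the left of `CC(C)(C)[C:4]([C-:9](C#N)[N+:1](C)=[CH2:8])=[O:3]>>CC(C)(C)[C:4]1=[C:9](C#N)[N:1](C)[CH2:8][O:3]1`, a tert-butyl group and a carbonyl oxygen, O3, sit on C4, while a cyano group and N1 sit on the neighbouring C9. The step drawn here, read from left to right, is a ring closure of an acyl azomethine ylide to a 4-oxazoline. The reactant is an open chain that carries two formal charges: plus on N1, minus on C9. N1 bears a methyl group and is drawn double-bonded to C8, a methylene end with two hydrogens and no other substituent. C4 is drawn double-bonded to O3 and joined by a single bond to C9. The product is a neutral five-membered ring, running O3, C4, C9, N1, C8 and back to O3. One new bond appears on the product side: C8-O3 forms, between the methylene carbon and the carbonyl oxygen. No bond is drawn as gone outright; what is lost is the double-bond character of two links. N1-C8 drops to a single bond, and C4-O3 drops to a single bond. C9-C4 rises to a double bond, and this ring double bond bears the tert-butyl group at C4 and the cyano group at C9. By reaction energy is meant the difference between the reactant and the product, each at its lowest located minimum; one set of geometries, optimised at B3LYP-D3(BJ)/def2-SVP, serves both levels; electronic energies in the gas phase are used throughout. This step's reaction energy is -5.7 kcal/mol at B3LYP/def2-SVP and -4.5 kcal/mol at B3LYP-D3(BJ)/def2-SVP: the reaction energy shifts by +1.2 kcal/mol. Over 55 counted steps of this class, the shift has a median of +1.0 kcal/mol, eight of ten from +0.4 kcal/mol to +1.7 kcal/mol; this step, one of those counted, lies inside that span. For a further step of this class, add 1.0 kcal/mol to its reaction energy at B3LYP/def2-SVP to estimate the one at B3LYP-D3(BJ)/def2-SVP, allowing 0.7 kcal/mol, as far as that span reaches from the median; the margin is on the shift between the two levels alone, not on how accurate either level is; 0.7 kcal/mol of margin on a median of 1.0 kcal/mol is more than half: what carries to a further step is the direction of the shift more than its size. Worked on this step, -5.7 kcal/mol plus 1.0 kcal/mol makes -4.7 kcal/mol, against -4.5 kcal/mol at B3LYP-D3(BJ)/def2-SVP; the two values lie 0.2 kcal/mol apart, inside the margin; without the median shift the two values lie 1.2 kcal/mol apart.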